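`[Au+:3]<-1(<-[P:4](C(C)(C)C)(C(C)(C)C)C)<-[C:5](#[C:1]1c1c(ccc(Nc2sc(C(=O)c3c(cccc3)Cl)cn2)c1)[NH2:2])C`

The organic partner is an aryl alkyne, held side-on by Au3 through C1 and C5. Here is the step: `[Au+:3]<-1(<-[P:4](C(C)(C)C)(C(C)(C)C)C)<-[C:5](#[C:1]1c1c(ccc(Nc2sc(C(=O)c3c(cccc3)Cl)cn2)c1)[NH2:2])C>>[Au:3](<-[P:4](C)(C(C)(C)C)C(C)(C)C)[C:1]1c2c([NH2+:2][C:5]=1C)ccc(c2)Nc1sc(C(=O)c2c(cccc2)Cl)cn1`. C5 carries a methyl group, and C1 sits on a benzene ring whose neighbouring ring carbon bears the amine N2. Para to N2, a secondary amine links that ring to a thiazole, and the thiazole carries a chlorobenzoyl group. What happens here is the attack of an ortho heteroatom on an aryl alkyne bound to gold. The ligands of Au3 at the start include di-tert-butylmethylphosphine. Both geometries and energies come from OrbMol v2 (a neural network potential). In the drawing C5-N2 forms, and Au3-C5 breaks. In the end drawing, C1, C5 and N2 all belong to the new ring of an indole skeleton, Au3 sits on C1, the methyl group stays on C5, and N2 still holds its hydrogens. This is a single step of the cycle, from a complex taken as already formed. The system holds one positive charge overall, and no counterion was included.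

The drawing leaves the geometry open, so here are my questions for the three points. How far apart are C5 and N2 when the saddle point arrives? At the saddle point C5-N2 is 2.33 Å, at the end 1.52 Å. Has Au3 already let go of C5 by then? Au3-C5 stands at 2.83 Å at the saddle, against 2.29 Å at the start and 3.09 Å at the end. What happens to the hold of Au3 on C1 along the way? Au3-C1 comes to 2.11 Å at the transition state, against 2.28 Å at the start and 2.06 Å at the end. How does the alkyne bond itself respond? C1-C5 is 1.23 Å at the start, 1.26 Å at the transition state and 1.33 Å at the end. And how does the metal swing round on C1? At the saddle point the angle Au3-C1-C5 comes to 112°; it is 75° at the start and 129° at the end. Does the chain P4-Au3-C1 straighten out? At the saddle point the angle P4-Au3-C1 is 167°, at the end 177°.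

OrbMol v2 approximates ωB97M-V/def2-TZVPD, and a small network taught at this level on like steps corrected the electronic energies. Now for the energies: how tall is the step, and where does the end form sit? Numbers mean gas-phase electronic energy, measured from the starting form. This step has an activation barrier of 13.5 kcal/mol. The barrier rests on one starting conformer. Counted from the start, the final form is 6.4 kcal/mol lower. That leaves a return barrier of 19.9 kcal/mol. Last note for myself: the electronic energies hold no zero-point energy.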